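Bonds to make and break, labelled: `C[c:2]1[n:9][nH][c:5](O)[c:3]1C>>C[C:2]1=[C:3](C)[C:5]2(O)N[N:9]12`. This step is classed by the bonds that change in it: a carbon-nitrogen bond forms, an aromatic carbon-carbon bond becomes a double bond, an aromatic carbon-carbon bond becomes a single bond, two aromatic carbon-nitrogen bonds become single bonds and an aromatic nitrogen-nitrogen bond becomes a single bond; the other members are steps that start from one molecule, taken from two public data sets and computed anew, that share this pattern. For the class it counts which bonds change and which of them share an atom, nothing else in the molecule; no member has more than 10 non-hydrogen atoms.

The reactant is a pyrazole: a five-membered aromatic ring with two adjacent nitrogens, N9 and an N-H nitrogen. Reading round from N9: C2 bears a methyl group, C3 bears a second methyl group, and C5 bears the hydroxy group and links back to the N-H nitrogen. N9 carries no hydrogen and no substituent. Worth noting for later: C5 and N9 are the two ring atoms flanking the N-H nitrogen, and the reactant has no bond between them. C5-N9 forms across the ring. C5-C3 drops to a single bond, C2-N9 drops to a single bond, and C2-C3 rises to a double bond. The product is a bicycle: a three-membered ring of one carbon and two nitrogens fused to a four-membered ring that holds the carbon-carbon double bond, the two rings sharing the new bond. C5 now bears the hydroxy group, C3 and both nitrogens, all by single bonds, and N9 bears C2, C5 and the N-H nitrogen.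

Gas phase, electronic energies, barriers from the minimum at the reactant end of the path; the geometries come from B3LYP-D3(BJ)/def2-SVP. 93.6 kcal/mol at B3LYP-D3(BJ)/def2-SVP, 88.3 kcal/mol at ωB97M-V/def2-TZVP: this step's barrier moves by -5.3 kcal/mol between the two. In its class, 55 steps computed alike, the same change comes to -5.1 kcal/mol in the median and to between -5.6 kcal/mol and -4.1 kcal/mol in eight of ten: this step lies inside that span. For a next step of this class computed alike, add the class's median to its barrier at B3LYP-D3(BJ)/def2-SVP and allow 1.0 kcal/mol either way for the barrier at ωB97M-V/def2-TZVP: eight of ten or more of the counted steps lay inside. With nothing added this step's barriers at B3LYP-D3(BJ)/def2-SVP and at ωB97M-V/def2-TZVP lie 5.3 kcal/mol apart; once the median is added the distance is 0.2 kcal/mol (the sum: 88.5 kcal/mol): within the allowance. This step belongs to the 55 steps counted.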